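I begin with the drawing: `C/[CH:3]=[CH:7]/[CH2:2][O:4][c:5]1cc[c:10](C2CC2)[cH:11][cH:9]1>>C[C@H:3]([CH:7]=[CH2:2])[C@@H:9]1[C:5](=[O:4])C=C[C:10](C2CC2)=[CH:11]1`. C3 carries a methyl group and is double-bonded to C7. C7 is joined to C2, a methylene carbon, and C2 is bonded to O4. O4 is bonded to the ring carbon C5. Next to C5 in the ring stands C9, which carries a hydrogen, and C11 joins C9 to C10. C10 carries the cyclopropyl group. Now the changes, as the two sides show them. C9-C3 forms. O4-C2 breaks. C2-C7 rises to a double bond, and C7-C3 drops to a single bond. C5-O4 rises to a double bond, and C9-C5 drops to a single bond. In the ring, C9-C11 drops to a single bond, and C11-C10 rises to a double bond. The hydrogen stays on C9, and C5 ends as a ketone carbon.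

As drawn, from left to right, this step is a Claisen-type [3,3]-sigmatropic rearrangement of an allyl vinyl or allyl aryl ether, sulfide or amine.

In the calculation, six of the eight labelled atoms form a ring at the transition state, in a boat shape. That gives me my questions. How high is the saddle point? From where do I count? What happens to the number when the level changes? Where does the step end?

I fix the terms now: unless something else is named, an energy here is an electronic energy at ωB97M-V/def2-TZVP on geometries from B3LYP-D3(BJ)/def2-SVP in the gas phase and a barrier is counted from the reactant at its lowest located minimum. The calculation gives a barrier of 42.5 kcal/mol at ωB97M-V/def2-TZVP//B3LYP-D3(BJ)/def2-SVP in the gas phase, in electronic energy, above the reactant at its lowest located minimum.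

Next, the starting point. The path has a minimum at its reactant end, and I count from that one as well. This count gives a barrier of 42.5 kcal/mol at ωB97M-V/def2-TZVP//B3LYP-D3(BJ)/def2-SVP in the gas phase, in electronic energy, above the minimum at the reactant end of the path.

Now I turn to the level, with the geometries held still.

Keeping the structures of the saddle point and of the minima on both sides as B3LYP-D3(BJ)/def2-SVP gave them, the barrier in electronic energy above the reactant at its lowest located minimum in the gas phase is 35.3 kcal/mol at B3LYP-D3(BJ)/def2-SVP, 40.2 kcal/mol at B3LYP/6-31G(d), 41.8 kcal/mol at M06-2X/6-311+G(d,p), 40.1 kcal/mol at ωB97X-D/6-311+G(d,p) and 42.5 kcal/mol at ωB97M-V/def2-TZVP.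

I take the shifts one at a time, each against the geometry's own level. I start with the smaller basis. In electronic energy in the gas phase, the change from B3LYP-D3(BJ)/def2-SVP to B3LYP/6-31G(d)//B3LYP-D3(BJ)/def2-SVP raises the barrier, counted from the reactant at its lowest located minimum, by 4.9 kcal/mol (this shift includes the effect of dropping the dispersion correction). I move to the next functional. In electronic energy in the gas phase, the change from B3LYP-D3(BJ)/def2-SVP to M06-2X/6-311+G(d,p)//B3LYP-D3(BJ)/def2-SVP raises the barrier, counted from the reactant at its lowest located minimum, by 6.5 kcal/mol. One more remains. In electronic energy in the gas phase, the change from B3LYP-D3(BJ)/def2-SVP to ωB97X-D/6-311+G(d,p)//B3LYP-D3(BJ)/def2-SVP raises the barrier, counted from the reactant at its lowest located minimum, by 4.8 kcal/mol.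

That leaves the end of the step, where the ketone stands.

The step has a reaction energy of 13.0 kcal/mol at B3LYP-D3(BJ)/def2-SVP in the gas phase, in electronic energy, between the minima at the two ends of the path.

It also has a reaction energy of 10.8 kcal/mol at ωB97M-V/def2-TZVP//B3LYP-D3(BJ)/def2-SVP in the gas phase, in electronic energy, between the minima at the two ends of the path.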